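`C[c:9]1[n:4][nH:3][c:1](=[O:5])[nH:6]1`

The forecaster thought first of the carbonyl carbon, which it pictured as sitting between two ring nitrogens whose lone pairs would be shared with the carbonyl group and with the rest of the ring. The forecaster reasoned that both carbon-nitrogen bonds at that carbon would therefore be strong, with some double-bond character. It reasoned that cutting the two of them would cost the ring its delocalisation, and that the open chain left over would repay that cost only in part. The forecaster argued further that the transition state would have to carry a bent carbonyl fragment, so the barrier was expected to be high. On the two breaking bonds the forecaster judged that they would not be equivalent. It reasoned that the neighbouring nitrogen-nitrogen linkage should make N3-C1 the weaker and more stretchable bond, and that C1-N6 should remain the more compact of the two at the transition state. The forecaster concluded that the transition state should be late, since it expected the product side to lie high and the bonds to be largely broken before the carbonyl fragment straightens.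

The structures themselves can be read as follows. The reactant `C[c:9]1[n:4][nH:3][c:1](=[O:5])[nH:6]1` is a ring of five atoms: C1 carries O5 and is bonded to N3 and N6, N3 is bonded to N4, and C9, which bears the methyl group, stands between N4 and N6. On the product side stand `[O+:5]#[C-:1]` and the open chain `[H]/[N:3]=[N:4]/[C:9](C)=[N:6]/[H]`. Between these pictures C1-N6 breaks and N3-C1 breaks. In the chain as drawn, N3 and N4 share a double bond, as do C9 and N6, and each of N3 and N6 keeps its hydrogen. At the saddle point the reacting atoms form a ring of five atoms.

Bond orders (Wiberg, IAO basis) and IAO charges are ours, at B3LYP-D3(BJ)/def2-SVP on the geometries of the data set of Grambow, Pattanaik and Green, as is any energy named at that level. The saddle point and the energies at ωB97X-D3/def2-TZVP are that set's own: electronic energies with zero-point energy in the gas phase, each side as the set optimised it, the molecules of a side together as one complex. The set checked that the motion of the imaginary mode fits the bonds that change, and it reports no path followed down from the saddle point.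

The geometry comes before the energies. The optimised reactant has a C1-N6 distance of 1.39 Å in the reactant and an N3-C1 distance of 1.37 Å. For the bond to N6, the saddle point shows a C1-N6 distance of 2.14 Å at the transition state. On this distance, the forecast of 1.80 Å for C1-N6 came out 0.34 Å too short. The bond on the other side of the carbonyl carbon appears with an N3-C1 distance of 1.89 Å. The forecast of 2.15 Å for N3-C1 came out 0.26 Å too long.

The bond orders describe the same single picture in another currency. The two breaking bonds appear as C1-N6 with a bond order of 0.34 and N3-C1 with a bond order of 0.54. Around them, the bonds that only change their order are found as C1-O5 with a bond order of 2.21, C9-N6 with a bond order of 1.66 and N4-N3 with a bond order of 1.57. The remaining ring bond is C9-N4 with a bond order of 1.20. The carbonyl carbon carries a charge of 0.46 e on C1 in the reactant and a charge of 0.21 e on C1 at the transition state. Expressed as shares of the whole change: C1-N6 has made 69% of its change in bond order, and N3-C1 has made 53% of its change in bond order. On average the two breaking bonds stand at 61% of their change in bond order. The analysis also yields a synchronicity of 0.87 at the transition state. As to where the saddle point stands between the two sides, the blind forecast that the transition state would be late holds: the transition state is late.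

The energies remain. The calculation assigns the step a reaction energy that comes to 60.1 kcal/mol. For the back reaction there is a reverse barrier above the products' complex that comes to 23.7 kcal/mol. In the forward direction the data set has a barrier above the reactant that comes to 83.8 kcal/mol. With regard to that height, the blind forecast of 72.0 kcal/mol for the barrier came out 11.8 kcal/mol too low.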